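`C[C:8]1=[C:3](F)[CH2:1][N:9]=[N:6][CH2:2]1>>C[C:8]([C:3](F)=[CH2:1])=[CH2:2].[N:9]#[N:6]`

`C[C:8]1=[C:3](c2ncco2)[CH2:1][N:9]=[N:6][CH2:2]1>>C[C:8]([C:3](c1ncco1)=[CH2:1])=[CH2:2].[N:9]#[N:6]`

One class holds both reactions shown: taken from left to right as drawn, either one is a retro-Diels-Alder loss of dinitrogen from a 3,6-dihydropyridazine to a diene.

One swap separates the two: the fluoro member carries a fluorine atom on C3, and the oxazol-2-yl member carries an oxazol-2-yl ring on C3, joined through the ring carbon between its nitrogen and oxygen. Left-hand side of each: one molecule, a six-membered ring running C8, C3, C1, N9, N6, C2, with double bonds at C3-C8 and N6-N9. Right-hand side of each: two molecules, an open-chain diene and dinitrogen. Gone on the right: C1-N9 and C2-N6, which opens the ring. N9 and N6 make up the dinitrogen. On the right, C1-C3 rises to a double bond, C8-C2 rises to a double bond, N6-N9 rises to a triple bond, and C3-C8 drops to a single bond. The diene chain reads C1, C3, C8, C2. The changed group sits on C3 on both sides. C3 is itself an atom whose bonds change, through C1-C3 and C3-C8, and it stands next to C1, whose bond to N9 breaks. C2, N6 and N9 are further off from the group.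

Two reaction energies within 1.0 kcal/mol of each other are too close to call; otherwise the more negative one is named as the lower; the four numbers rest on the structures optimised at B3LYP-D3(BJ)/def2-SVP; one definition serves both members: right-hand side less left-hand side, taken between the separate, relaxed molecules of the two sides; only the level changes; the reaction energies stay electronic and in the gas phase.

At B3LYP/def2-SVP the reaction energy of the fluoro member is -36.9 kcal/mol and that of the oxazol-2-yl member -30.1 kcal/mol: a difference of 6.8 kcal/mol, and the fluoro member lies lower.

For the reaction energy at B3LYP-D3(BJ)/def2-SVP the calculation returns -33.4 kcal/mol for the fluoro member and -26.3 kcal/mol for the oxazol-2-yl member; the fluoro member's reaction energy is the lower of the two, by 7.1 kcal/mol.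

On paper, the oxazol-2-yl member's reaction forwards and the fluoro member's backwards add up to an exchange, whose energy is the oxazol-2-yl member's reaction energy less the fluoro member's.

The shifts from B3LYP/def2-SVP to B3LYP-D3(BJ)/def2-SVP are +3.5 kcal/mol (the fluoro member) and +3.8 kcal/mol (the oxazol-2-yl member); with its sign, the difference is +6.8 kcal/mol before and +7.1 kcal/mol after the change, 0.3 kcal/mol apart.

Within the class (315 counted pairs from 253 reactions), signs aside, the median is 4.3 kcal/mol for a reaction energy's shift and 0.4 kcal/mol for a difference's change, and 0.9 kcal/mol bounds the change in eight pairs out of ten; 237 pairs can be ranked at B3LYP/def2-SVP, and at B3LYP-D3(BJ)/def2-SVP the ranking is unchanged in 217, reversed in none and lost, as too close, in 20; that count includes this pair.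

For a pair of the class that was not counted, carry the difference at B3LYP/def2-SVP over unchanged; eight times out of ten the difference at B3LYP-D3(BJ)/def2-SVP lies within 0.9 kcal/mol of that; the ranking is kept in 217 of 237 ranked pairs; the 0.4 kcal/mol of a difference compares with 4.3 kcal/mol for a reaction energy on its own: at least double; the 0.9 kcal/mol reflects how the differences scatter, not how accurate either level is.

The rule, applied to this pair, misses by 0.3 kcal/mol, within the 0.9 kcal/mol allowed; the ranking is the same both times: the fluoro member lies lower at B3LYP/def2-SVP and at B3LYP-D3(BJ)/def2-SVP.

How often such an estimate holds was counted on some computed cases of the class; for further cases it may hold less often.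

For steps of this kind the more reliable ωB97M-V/def2-TZVP puts the reaction energy about 5 kcal/mol lower than B3LYP-D3(BJ)/def2-SVP does.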